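`C=C/[CH:9]=[N+:6](\C)[CH2-:5].C[Se][CH:3]=[CH2:8]`

The structures as drawn carry a vinyl group on C9, a methyl group on N6 and only hydrogens on C5, while in the other molecule a methylseleno group sits on C3 and C8 is a bare methylene end: `C=C/[CH:9]=[N+:6](\C)[CH2-:5].C[Se][CH:3]=[CH2:8]>>C=C[C@H:9]1[N:6](C)[CH2:5][C@@H:3]([Se]C)[CH2:8]1`. The step drawn here, read from left to right, is a 1,3-dipolar cycloaddition of an azomethine ylide to an alkene. Here partner A is `C=C/[CH:9]=[N+:6](/[CH2-:5])C`, which bears C5, N6 and C9, and partner B is `[CH2:8]=[CH:3][Se]C`, which bears C3 and C8. C9-C8 and C5-C3 form, and these two new bonds close a five-membered ring that holds N6. C9-N6 and C8-C3, both drawn double, each drop to a single bond. Both substituents stay on their carbons in the product, and the vinyl group on C9 keeps its double bond.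

The forecaster assumed that selenium would donate into the double bond of partner B. It reasoned that orbital matching between the partners would then be limited and that the barrier should be set by the cost of distorting both. The forecaster argued that C5-C3 should form ahead of C9-C8 because C5 was the less stabilised end of partner A and, it mistakenly held, C3 the more nucleophilic alkene carbon; donation from selenium in fact makes C8 the more nucleophilic one. The forecaster reasoned that the vinyl group would delocalise the partial positive charge left at C9. It expected C5-C3 to be the shorter of the two forming bonds at the transition state.

The transition state is the endo one, its reacting atoms forming a ring of five atoms. The optimised structure has 2.42 Å for C9-C8 and 2.42 Å for C5-C3 at the transition state. The forecast of 2.45 Å for C9-C8 is 0.03 Å longer than the calculated value and counts as a hit. On C5-C3, the forecast of 2.15 Å for C5-C3 is 0.27 Å shorter than the calculated value.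

Charges are IAO charges and bond orders are Wiberg bond orders in the IAO basis, at B3LYP-D3(BJ)/def2-SVP. How far have the new bonds come? They stand at a bond order of 0.25 for C9-C8 at the transition state and a bond order of 0.27 for C5-C3. In terms of progress, the two forming bonds have made 22% of their change in bond order on average. Turning to the sequence of the two, the blind forecast that C5-C3 would be further along than C9-C8 at the transition state does not hold: at the transition state, C5-C3 and C9-C8 are about equally far along. One index for the balance between them is a synchronicity of 0.96 at the transition state. What of the bonds that the partners bring along? These show a bond order of 1.27 for C9-N6 at the transition state, a bond order of 1.66 for C8-C3 and a bond order of 1.33 for N6-C5. The path has a single stage, and the transition state is early.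

Which way does charge flow between the partners? Partner A has given up 0.16 e of charge at the transition state, and partner B has taken up 0.16 e of charge at the transition state. For the separate partners, the gap from the HOMO of partner B to the LUMO of partner A at B3LYP-D3(BJ)/def2-SVP, 4.8 eV, is larger than the gap from the HOMO of partner A to the LUMO of partner B at B3LYP-D3(BJ)/def2-SVP, 4.1 eV.

Energies come next, and barriers are counted from the complex of the two partners; unless something else is named they are given in electronic energy with zero-point energy, in the gas phase, at ωB97M-V/def2-TZVP//B3LYP-D3(BJ)/def2-SVP. What does it cost to bend each partner into shape? The electronic distortion energy of partner B at B3LYP-D3(BJ)/def2-SVP in the gas phase, 7.6 kcal/mol, is larger than that of partner A, 6.4 kcal/mol. Set against that cost is an electronic interaction energy of -18.1 kcal/mol between the two distorted partners at the transition state at B3LYP-D3(BJ)/def2-SVP in the gas phase.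

How high is the step, and where does it end? The calculation arrives at a barrier in electronic energy with zero-point energy above the complex of the two partners at ωB97M-V/def2-TZVP//B3LYP-D3(BJ)/def2-SVP in the gas phase that comes to 2.8 kcal/mol. The blind forecast of 11.0 kcal/mol for the barrier in electronic energy with zero-point energy above the complex of the two partners at ωB97M-V/def2-TZVP//B3LYP-D3(BJ)/def2-SVP in the gas phase lies 8.2 kcal/mol over the calculated value. The step closes with a reaction energy in electronic energy with zero-point energy between the minima at the two ends of the path at ωB97M-V/def2-TZVP//B3LYP-D3(BJ)/def2-SVP in the gas phase that comes to -55.1 kcal/mol.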